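Start with the groups around the reacting atoms in `C(N1[C@H](c2ncc(-c3ccccc3)s2)CCC1)(N(C[CH:6]=[CH2:2])c1c(ccc([c:4]1)C)C)=O>>O=C(N1C[CH:6][CH2:2][c:4]2c(ccc(c21)C)C)N1[C@H](c2sc(-c3ccccc3)cn2)CCC1`. C4 is the ring carbon with the unpaired electron. Of its two ring neighbours, one bears a methyl group and the other bears the nitrogen. That nitrogen also holds the urea carbonyl and the allyl group, whose double bond joins the inner carbon C6 to the methylene end C2. What has to change? C2-C4 forms, and C2-C6 turns into a single bond.

As drawn, the step is a six-membered ring closure by an aryl radical on an allyl group.

What would you expect from the structures alone? The forecaster reasoned that aryl radicals are very reactive and that trading a pi bond for a strong carbon-carbon bond is strongly exothermic. It expected a small intrinsic barrier and an early transition state with a long forming bond. The forecaster thought the tether would work against this. With so short a link, the alkene terminus would have to approach in the plane of the ring, and rotating the allyl arm there should cost some energy. The forecaster expected a barrier somewhat above that of an unconstrained aryl radical addition to a terminal alkene, with a forming bond typical of an early addition transition state.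

Now look at the transition state. How far apart are the reacting carbons? The optimised structure shows C2-C4 at 2.33 Å at the saddle, with C2-C6 at 1.34 Å at the saddle point. For comparison, you have C2-C6 at 1.32 Å at the path's start. On the other side of the step, you find a C2-C6 distance of 1.49 Å in the path's last minimum, with C2-C4 at 1.51 Å in the path's last minimum. The blind forecast of 2.29 Å for C2-C4 at the transition state ended up 0.04 Å too short.

How high is the barrier, then? A word on terms comes first: gas-phase electronic energy is meant, measured from the reactant-side minimum. The source of both energies and geometries is OrbMol v2, a neural network potential. This step faces a barrier that comes to 4.6 kcal/mol. Concerning that climb, the blind forecast of 9.0 kcal/mol for the barrier ended up 4.4 kcal/mol too high. And what about the product? For the whole step you have a reaction energy that comes to -38.8 kcal/mol between the two end minima. The path started from one starting conformer. The potential aims to copy ωB97M-V/def2-TZVPD.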